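`O=[C:6]1[CH2:9]/[C:7](=C\c2ncco2)[O:3]1`

The bonds to be broken and made lie among the labelled atoms C6, C7, C9 and O3 of the reaction `O=[C:6]1[CH2:9]/[C:7](=C\c2ncco2)[O:3]1>>O=[C:6]=[O:3].C(c1ncco1)=[C:7]=[CH2:9]`. The step drawn here, read from left to right, is a loss of carbon dioxide from a 4-alkylidene beta-lactone to an allene. The reactant `O=[C:6]1[CH2:9]/[C:7](=C\c2ncco2)[O:3]1` holds a four-membered ring of C6, C9, C7 and O3. C6 is the carbonyl carbon of that ring: it carries an exocyclic oxygen by a double bond and is joined to O3 and to C9 by single bonds. C9 is a methylene carbon, bearing two hydrogens and linking C6 to C7. C7 is joined to O3 and to C9 by single bonds and carries an exocyclic double bond to an unlabelled carbon. That carbon bears one hydrogen and an oxazole ring, a five-membered ring of three carbons, one nitrogen and one oxygen, attached through the carbon that stands between its nitrogen and its oxygen. O3 is the ring oxygen, bridging C6 and C7. Two bonds break, C9-C6 and O3-C7, both single as drawn and opposite each other in the four-membered ring. The other two ring bonds stay: C9-C7 rises to a double bond, and C6-O3 rises to a double bond. In the products the four-membered ring is gone. C6 bears two oxygens by double bonds in `O=C=O`. C7 bears two double bonds in `[CH2:9]=[C:7]=Cc1ncco1`, one to the methylene end C9 and one to the unlabelled carbon, which keeps its oxazole ring. Electronic energies in the gas phase, barriers from the reactant at its lowest located minimum; both levels on geometries from B3LYP-D3(BJ)/def2-SVP. At B3LYP-D3(BJ)/def2-SVP this step's barrier is 53.3 kcal/mol, at B3LYP-D3(BJ)/def2-TZVP 49.3 kcal/mol: a move by -4.0 kcal/mol. Of its class 39 steps are computed alike: for them that move has a median of -3.7 kcal/mol, and eight of ten lie between -4.1 kcal/mol and -3.1 kcal/mol: this step lies inside that span. For a next step of this class computed alike: add the class's median to the barrier at B3LYP-D3(BJ)/def2-SVP and allow for 0.6 kcal/mol: in eight of ten or more of these steps the sum lay that near the barrier at B3LYP-D3(BJ)/def2-TZVP. On this step itself 53.3 kcal/mol with the median added gives 49.6 kcal/mol, 0.3 kcal/mol from the 49.3 kcal/mol at B3LYP-D3(BJ)/def2-TZVP: within that allowance; with nothing added the two barriers lie 4.0 kcal/mol apart; this step is itself among the 39 steps counted. On the same geometries the more reliable ωB97M-V/def2-TZVP gives this step a barrier of 56.7 kcal/mol.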